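Here is the step as drawn: `C/[N:5]=[C:6](\c1ccc(-c2ccc(Br)cc2)cc1)[N:2]=[N+:4]=[N-:1]>>C[n:5]1[c:6](-c2ccc(-c3ccc(Br)cc3)cc2)[n:2][n:4][n:1]1`. On the left, C6 carries three things: an aryl group made of two benzene rings in a row with bromine on the outer ring, the azide chain through N2, and a double bond to N5. N5 carries a methyl group and has no other substituent. The azide chain runs N2, N4, N1, with a positive charge drawn on N4 and a negative charge on N1. So N1, the end of the chain, and N5 are the two atoms that have to meet. N5-N1 forms, and it is the one new bond in the drawing. C6-N2, N5-C6, N2-N4 and N4-N1 stay in place and change their bond order. On the right stands a five-membered ring of four nitrogens and one carbon, with the methyl group and the aryl group on neighbouring atoms.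

The step drawn here, read from left to right, is an azide-tetrazole ring closure.

How high is the climb between the two ends? And when a colleague quotes a barrier for this step, how much does the figure depend on the kind of energy and the method picked?

For the figures below, barriers are counted from the reactant at its lowest located minimum; unless something else is named they are given in electronic energy, in the gas phase, at ωB97M-V/def2-TZVP//B3LYP-D3(BJ)/def2-SVP. On that footing, the ring closure faces a barrier in electronic energy above the reactant at its lowest located minimum at ωB97M-V/def2-TZVP//B3LYP-D3(BJ)/def2-SVP in the gas phase that comes to 13.8 kcal/mol.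

I walk on from there one kind of energy at a time. With zero-point energy in the count, the step has a barrier in electronic energy with zero-point energy above the reactant at its lowest located minimum at ωB97M-V/def2-TZVP//B3LYP-D3(BJ)/def2-SVP in the gas phase that comes to 13.4 kcal/mol. Moving on to enthalpy, the step shows a barrier in enthalpy above the reactant at its lowest located minimum at ωB97M-V/def2-TZVP//B3LYP-D3(BJ)/def2-SVP in the gas phase that comes to 12.9 kcal/mol. The quantity that comes next is the one that enters a rate: the cost of reaching the saddle point with heat and disorder both in the count. With every mode harmonic, the step has a barrier in free energy (harmonic, 1 atm) above the reactant at its lowest located minimum at ωB97M-V/def2-TZVP//B3LYP-D3(BJ)/def2-SVP in the gas phase that comes to 14.1 kcal/mol. Its counterpart at the other standard state is a barrier in free energy (harmonic, 1 M) above the reactant at its lowest located minimum at ωB97M-V/def2-TZVP//B3LYP-D3(BJ)/def2-SVP in the gas phase that comes to 14.1 kcal/mol. The low modes after Grimme bring a barrier in free energy (low modes after Grimme, 1 atm) above the reactant at its lowest located minimum at ωB97M-V/def2-TZVP//B3LYP-D3(BJ)/def2-SVP in the gas phase that comes to 14.0 kcal/mol. At the other standard state, that treatment shows a barrier in free energy (low modes after Grimme, 1 M) above the reactant at its lowest located minimum at ωB97M-V/def2-TZVP//B3LYP-D3(BJ)/def2-SVP in the gas phase that comes to 14.0 kcal/mol.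

What happens to the barrier when the method changes? Keeping the structures of the saddle point and of the minima on both sides as B3LYP-D3(BJ)/def2-SVP gave them, the barrier in electronic energy above the reactant at its lowest located minimum in the gas phase is 13.0 kcal/mol at B3LYP-D3(BJ)/def2-SVP, 11.6 kcal/mol at B3LYP-D3(BJ)/6-31G(d), 13.7 kcal/mol at B3LYP-D3(BJ)/def2-TZVP, 14.6 kcal/mol at M06-2X/6-31G(d) and 13.8 kcal/mol at ωB97M-V/def2-TZVP. Two of the comparisons keep the functional of the geometries and swap only the basis set. In the first, set against B3LYP-D3(BJ)/def2-SVP, B3LYP-D3(BJ)/6-31G(d)//B3LYP-D3(BJ)/def2-SVP lowers the barrier, counted from the reactant at its lowest located minimum, by 1.5 kcal/mol, both in electronic energy in the gas phase. In the second, set against B3LYP-D3(BJ)/def2-SVP, B3LYP-D3(BJ)/def2-TZVP//B3LYP-D3(BJ)/def2-SVP moves the barrier, counted from the reactant at its lowest located minimum, by 0.7 kcal/mol, which counts as about the same, both in electronic energy in the gas phase. The third comparison swaps functional and basis set alike, and here set against B3LYP-D3(BJ)/def2-SVP, M06-2X/6-31G(d)//B3LYP-D3(BJ)/def2-SVP raises the barrier, counted from the reactant at its lowest located minimum, by 1.6 kcal/mol, both in electronic energy in the gas phase.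

Where does the step lead? The ring closure has a -18.1 kcal/mol reaction energy in electronic energy between the minima at the two ends of the path at B3LYP-D3(BJ)/def2-SVP in the gas phase. The same step has a -23.4 kcal/mol reaction energy in electronic energy between the minima at the two ends of the path at ωB97M-V/def2-TZVP//B3LYP-D3(BJ)/def2-SVP in the gas phase.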